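`[BH3-:7][NH3+:3].COC(OC)[C:8](C1CC1)=[O:6]>>[BH2:7][NH2:3].COC(OC)[C@@H:8](C1CC1)[OH:6]`

`[BH3-:7][NH3+:3].C1COC([C:8](C2CC2)=[O:6])O1>>[BH2:7][NH2:3].C1COC([C@@H:8](C2CC2)[OH:6])O1`

The two reactions shown share their class: either one, taken from left to right as drawn, is a transfer of two hydrogens from an amine borane to a carbonyl group.

Same in the dimethoxymethyl member and the 1,3-dioxolan-2-yl member: the amine borane partner, the boron-nitrogen product, and the cyclopropyl ring on C8. Left-hand side of each: the amine borane, formal negative charge on B7 and formal positive charge on N3, plus a ketone with its carbonyl at C8-O6. Right-hand side of each: a neutral molecule of B7 and N3 with two hydrogens left on each atom, plus a secondary alcohol with its hydroxyl on C8. Bond changes, once for both: H3-O6 and H7-C8 are new on the right; H3-N3 and B7-H7 are gone. C8-O6 drops to a single bond.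

Now the one changed group. In the dimethoxymethyl member it is a carbon carrying one hydrogen and two separate methoxy groups. The 1,3-dioxolan-2-yl group is a five-membered ring: a carbon with one hydrogen and two oxygens, and a two-carbon bridge linking those oxygens. Position, on both sides of each reaction: that group's hydrogen-bearing carbon is bonded directly to C8, an atom whose bonds change, and its two oxygens stand two bonds away from C8.

Only the kind of energy changes; level and medium stay B3LYP-D3(BJ)/def2-SVP and the gas phase; lower means further towards the negative; at 1.0 kcal/mol or less apart, two reaction energies are too close to call; the structures of reactants and products were optimised once, at B3LYP-D3(BJ)/def2-SVP, and their harmonic frequencies come from that level too; for both members the reaction energy is taken between the separate, relaxed molecules of the two sides, right-hand side less left-hand side; the conditions behind a free energy are an ideal gas at 1 atm for each molecule, and 298.15 K.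

In electronic energy the dimethoxymethyl member shows a reaction energy of -20.8 kcal/mol, the 1,3-dioxolan-2-yl member one of -21.4 kcal/mol: too close to call, the difference being 0.6 kcal/mol.

In free energy the reaction energy of the dimethoxymethyl member is -18.3 kcal/mol and that of the 1,3-dioxolan-2-yl member -19.4 kcal/mol, so that the 1,3-dioxolan-2-yl member lies 1.1 kcal/mol lower.

The difference, the 1,3-dioxolan-2-yl member's reaction energy less the dimethoxymethyl member's, is itself a reaction energy: that of a formal exchange, the 1,3-dioxolan-2-yl member's reaction run forwards and the dimethoxymethyl member's run backwards.

The step from electronic energy to free energy changes the reaction energy of the dimethoxymethyl member by +2.5 kcal/mol and that of the 1,3-dioxolan-2-yl member by +2.0 kcal/mol; with its sign, the difference is -0.6 kcal/mol before and -1.1 kcal/mol after the change, 0.5 kcal/mol apart.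

The count for this class covers 271 pairs built from 249 reactions: the median shift of a reaction energy is 2.0 kcal/mol in size, the median change of a difference 0.4 kcal/mol; eight in ten differences change by 0.8 kcal/mol or less; for the 198 pairs that can be ranked in electronic energy, the ranking in free energy is the same in 184, reversed in none and too close to call in 14; this pair is one of the pairs counted for the class.

If a pair is a new one of this class, the difference in electronic energy serves as the estimate in free energy, to within 0.8 kcal/mol eight times out of ten; of the 198 ranked pairs the ranking survives in 184; single reaction energies are shifted at least twice as much, 2.0 kcal/mol against 0.4 kcal/mol in the median; the 0.8 kcal/mol reflects how the differences scatter, not how accurate the harmonic treatment is.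

This pair's own difference changes by 0.5 kcal/mol between the two settings, within the rule's 0.8 kcal/mol; the call is too close in electronic energy; in free energy the lower reaction energy belongs to the 1,3-dioxolan-2-yl member.

How often such an estimate holds was counted on some computed cases of the class; for further cases it may hold less often.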